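`C[CH:9](C)[C@@:2](C)(N)[CH:6]=O`

The bonds that change lie in a ring of four atoms: C9, H9, C6 and C2. In the reactant `C[CH:9](C)[C@@:2](C)(N)[CH:6]=O`, C2 is a quaternary carbon that carries a methyl group, an amino group, the aldehyde carbon C6 and the isopropyl carbon C9. C9 holds two methyl groups and the hydrogen H9. The products are `C[C:9](C)=[C:2](C)N` and `O=[CH2:6]`. Setting the two sides next to each other gives the list of changes. C9-H9 breaks. C2-C6 breaks. C6-H9 forms, so that the aldehyde carbon receives a second hydrogen and becomes the carbon of the small carbonyl product. C2-C9 rises to a double bond, which bears the amino group at C2 and the two methyl groups at C9. Three questions are open. Where does H9 sit between C9 and C6 at the saddle point? How far has the carbon-carbon bond to C6 changed there? How do the shares of the three forming and breaking bonds compare?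

The saddle point and the energies are the RGD1 data set's: electronic energies at B3LYP-D3/TZVP in the gas phase, each side as the set optimised it, each molecule on its own. The set assigned the saddle point to this reaction with a trained classifier and reports no path followed from it at a DFT level. Bond orders (Wiberg, IAO basis) and IAO charges are ours, at B3LYP-D3(BJ)/def2-SVP on the set's geometries.

The hydrogen is taken up at once, and in the optimised structure C6-H9 at the transition state, 1.22 Å, is shorter than C9-H9, 1.67 Å. The bond between the quaternary carbon and the aldehyde carbon appears as C2-C6 at 1.70 Å at the transition state. Bond orders turn these distances into shares of change: C6-H9 has made 71% of its change in bond order, and C9-H9 has made 77% of its change in bond order. For the carbon-carbon bond, C2-C6 has made 26% of its change in bond order. On the hydrogen's new bond and the carbon-carbon bond, at the transition state, C6-H9 is further along than C2-C6. On the hydrogen's old bond and the carbon-carbon bond, at the transition state, C9-H9 is further along than C2-C6. The fourth side of the ring stands as C2-C9 with a bond order of 1.07 at the transition state. How evenly do the changes run? The calculation gives a synchronicity of 0.72 at the transition state, and on average the three forming and breaking bonds stand at 58% of their change in bond order at the transition state. As to which side the saddle point looks like, the transition state is central.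

How high is the saddle point? The computed energies yield a barrier above the reactant that comes to 64.3 kcal/mol. The two sides differ by a 23.4 kcal/mol reaction energy. For the back reaction, in which the two products join, this leaves a reverse barrier of 40.9 kcal/mol above the separate products.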